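Start with what the forecaster had on the desk: the structures, the bonds that change, the level, the medium and the question asked, and no number from the calculation. You get the same view now: `C[CH:5]=[N+:6]=[N-:8].COC[CH:4]=[C:3](C)C>>COC[C@@H:4]1[C@@H:5](C)[N:6]=[N:8][C:3]1(C)C`. As drawn, from left to right, this step is a 1,3-dipolar cycloaddition of a diazo compound to an alkene. Partner A is `C[CH:5]=[N+:6]=[N-:8]`, which bears C5, N6 and N8, and partner B is `COC[CH:4]=[C:3](C)C`, which bears C3 and C4.

Read the drawing with me. C5 carries one methyl group. C3 carries two methyl groups, and C4 carries the methoxymethyl group. C5-C4 and N8-C3 are the new bonds. C4-C3 drops to a single bond, and C5-N6 drops to a single bond as well. The product holds a five-membered ring of C3, C4, C5, N6 and N8, with a double bond between the two nitrogens.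

What can you reason from that alone? The forecaster reasoned that neither partner had an electron-withdrawing group. It thought the frontier-orbital match would therefore be mediocre. The forecaster reasoned that bringing N8 close to C3 would cost energy because of the two methyl groups there. The forecaster concluded that both effects would push the barrier up. And the two distances? The forecaster reasoned that the carbon-carbon interaction would be the more advanced one. It expected C5-C4 to be the shorter distance at the transition state and N8-C3 the longer. How far along the path? The forecaster pictured moderate bond formation at the saddle point. The forecaster concluded that the transition state would be central.

Now to the calculation. The path runs in one stage. Take the carbon-carbon contact first: the saddle point has C5-C4 at 2.25 Å at the transition state. The forecast of 2.20 Å for C5-C4 turned out 0.05 Å too short, which counts as a hit. At the other contact, the optimised structure shows N8-C3 at 2.31 Å. The forecast of 2.52 Å for N8-C3 turned out 0.21 Å too long. For comparison, the ring in the product has C5-C4 at 1.53 Å at the product end of the path and N8-C3 at 1.51 Å.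

How far have the bonds come? Bond orders are Wiberg bond orders in the IAO basis and charges are IAO charges, at B3LYP-D3(BJ)/def2-SVP. In the partners' own framework you find C5-N6 with a bond order of 1.29 at the transition state, C4-C3 with a bond order of 1.54 and N6-N8 with a bond order of 2.26. Turn to the new contacts: C5-C4 has made 33% of its change in bond order, and N8-C3 has made 28% of its change in bond order. The two forming bonds have made 31% of their change in bond order on average. The blind forecast that the transition state would be central does not hold: the saddle point is early.

Does charge pass between the partners on the way there? Partner A has given up 0.07 e of charge at the transition state, and partner B has taken up 0.07 e of charge at the transition state.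

What does reaching that geometry cost? Here the level is ωB97M-V/def2-TZVP//B3LYP-D3(BJ)/def2-SVP in the gas phase, energies are told in electronic energy and a barrier is measured from the complex of the two partners, save where something else is named. Split the cost by partner: the 18.2 kcal/mol of electronic energy to distort partner A, the 9.9 kcal/mol of electronic energy to distort partner B and the electronic interaction energy of -17.2 kcal/mol between them add up to the barrier of 10.9 kcal/mol in electronic energy above the separated molecules at B3LYP-D3(BJ)/def2-SVP in the gas phase. The same structures also give a 17.1 kcal/mol barrier at B3LYP-D3(BJ)/def2-SVP in the gas phase, in electronic energy, above the complex of the two partners. One caution: in a basis of this size each partner borrows the other's basis functions once the two are close, which lowers the complex and the transition state by a few kcal/mol against the separated molecules (basis-set superposition). What about a continuum around the molecules? At B3LYP-D3(BJ)/def2-SVP, in electronic energy, the SMD (solvation model based on density) continuum model of acetonitrile in place of the gas phase raises the barrier, counted from the separated molecules, by 1.1 kcal/mol. At B3LYP-D3(BJ)/def2-SVP, in electronic energy, the SMD (solvation model based on density) continuum model of toluene in place of the gas phase moves the barrier, counted from the separated molecules, by 0.8 kcal/mol: the two values count as about the same.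

And the far end of the path? The ring closure comes out with a reaction energy of -39.4 kcal/mol at ωB97M-V/def2-TZVP//B3LYP-D3(BJ)/def2-SVP in the gas phase, in electronic energy, between the minima at the two ends of the path.

Last comes the height of the climb, the question the forecaster started from. The calculation gives an 18.5 kcal/mol barrier at ωB97M-V/def2-TZVP//B3LYP-D3(BJ)/def2-SVP in the gas phase, in electronic energy, above the complex of the two partners. The blind forecast of 21.0 kcal/mol for the barrier in electronic energy above the complex of the two partners at ωB97M-V/def2-TZVP//B3LYP-D3(BJ)/def2-SVP in the gas phase turned out 2.5 kcal/mol too high.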